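The bonds to be made and broken stand in the labelled reaction `C[S:7](C)=O.Clc1ccc([C:9](=[O:5])[O:4][OH:3])cc1>>C[S:7](C)(=O)=[O:3].Clc1ccc([C:9]([OH:5])=[O:4])cc1`: S7-O3 and H3-O5 form, O3-H3 and O3-O4 break. The step drawn here, read from left to right, is an oxidation of a sulfoxide to a sulfone by a peracid. The barrier is computed for the neutral sulfoxide and the neutral peracid in the gas phase, so it gives no rate, and this step alone does not show how a sulfoxide compares with its sulfide. The sulfoxide `C[S:7](C)=O` carries two methyl groups and one oxygen on its sulfur atom S7, that oxygen drawn with a double bond. The peracid `Clc1ccc([C:9](=[O:5])[O:4][OH:3])cc1` is built on a benzene ring with a chlorine atom para to the carbon C9. C9 holds two oxygens: O5, doubly bonded as a carbonyl oxygen, and O4, singly bonded and joined in turn to O3, the outer oxygen of the peroxide link, which carries the hydrogen H3. O3 gives up both its neighbours, O4 and H3, and takes S7 as its one new neighbour. H3 passes to O5, which stands three bonds from O3 along the chain through O4 and C9. Inside the carboxyl unit, C9-O5 drops to a single bond and O4-C9 rises to a double bond. New in the sulfone `C[S:7](C)(=O)=[O:3]` is a second doubly bonded oxygen on S7, namely O3; new in the carboxylic acid `[O:4]=[C:9]([OH:5])c1ccc(Cl)cc1` is the hydroxyl hydrogen (the former H3) on O5, with O4 now the carbonyl oxygen. The geometries come from B3LYP-D3(BJ)/def2-SVP; the barriers, electronic energies in the gas phase, count from the separated molecules. This step's barrier reads 5.1 kcal/mol at B3LYP-D3(BJ)/def2-SVP and 16.2 kcal/mol at ωB97M-V/def2-TZVP, a move by +11.1 kcal/mol. For that change the class's median is +11.9 kcal/mol over 44 steps computed alike; eight of ten lie between +11.0 kcal/mol and +13.0 kcal/mol; this step lies inside that span. What to allow for on a next step of this class computed alike: 1.1 kcal/mol around the barrier at B3LYP-D3(BJ)/def2-SVP with the class's median added, as in eight of ten or more of these steps. Left as it stands, this step's 5.1 kcal/mol at B3LYP-D3(BJ)/def2-SVP lies 11.1 kcal/mol from its barrier at ωB97M-V/def2-TZVP; the sum with the median, 17.0 kcal/mol, is 0.8 kcal/mol off, within the allowance. This step is one of the 44 steps counted.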